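Trust nothing that is missing from the drawing, and start at the reactant end of the path: `[CH2:4]=[NH+:9][CH2-:6].N#CC[C:2]#[CH:3]>>N#CC[C:2]1=[CH:3][CH2:4][NH:9][CH2:6]1`. The step drawn here, read from left to right, is a 1,3-dipolar cycloaddition of an azomethine ylide to an alkyne.

Look at what the left side holds. One reactant, `[CH2:4]=[NH+:9][CH2-:6]`, is a chain of three heavy atoms: C4 is doubly bonded to N9, which carries a positive formal charge, and N9 is singly bonded to C6, which carries a negative one. The other reactant, `N#CC[C:2]#[CH:3]`, has a triple bond between C2 and C3; C3 bears a hydrogen, and C2 bears a methylene group with the cyano group on it.

Now the right side, `N#CC[C:2]1=[CH:3][CH2:4][NH:9][CH2:6]1`. C4 is joined to C3 and C6 to C2, so a ring closes, and counting round it, through C2, C3, C4, N9 and C6, gives five atoms. Two bonds form, C4-C3 and C6-C2, and no bond breaks as drawn. C4-N9 drops to a single bond. C3-C2 is a triple bond on the left and a double bond on the right. The formal charges on N9 and C6 stand on the left alone. The cyano group is drawn alike on both sides.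

Barrier heights and the order of events are for the calculation to settle. Here the level is B3LYP-D3(BJ)/def2-SVP in the gas phase, energies are told in electronic energy and a barrier is measured from the complex of the two partners, save where something else is named. By bond order is meant the Wiberg bond order in the IAO basis.

Take C4 and C3, and C6 and C2: how far apart do they stand near the reactant end? The point at 2% of the stretch of the path in which the bonds change has an electronic energy at B3LYP-D3(BJ)/def2-SVP in the gas phase of 2.3 kcal/mol above the complex of the two partners, with 2.86 Å for C4-C3 (bond order 0.07), 2.86 Å for C6-C2 (0.06).

The saddle point is the next thing to test. Where does the transition state lie on the path? 27% of the stretch of the path in which the bonds change lies before the transition state. And how high is it? The calculation finds a 4.0 kcal/mol barrier above the complex of the two partners, in electronic energy at B3LYP-D3(BJ)/def2-SVP in the gas phase. Beside it stands a 4.5 kcal/mol barrier above the complex of the two partners, in electronic energy at ωB97M-V/def2-TZVP//B3LYP-D3(BJ)/def2-SVP in the gas phase.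

How far have the forming bonds C4-C3 and C6-C2 come at that point? The two forming bonds have made 18% of their change in bond order at the transition state, on average: by that measure (under 40% early, over 60% late) it is early; where it lies on the way, in per cent of the stretch, is another measure. Is one of the two running ahead there? C4-C3 and C6-C2 are about equally far along at the transition state. And over the whole path, does C4-C3 change at one time and C6-C2 at another, or do the two move together? Along the path C4-C3 and C6-C2 change together. The path runs in one stage.

A sceptic still wants numbers from the far side of the saddle. What lengths and bond orders do C4-C3 and C6-C2 have there? The point at 74% of the stretch of the path in which the bonds change has an electronic energy at B3LYP-D3(BJ)/def2-SVP in the gas phase of 31.4 kcal/mol below the complex of the two partners, with 1.96 Å for C4-C3 (bond order 0.78), 1.90 Å for C6-C2 (0.79).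

The path goes on beyond the point at 74% of that stretch: the energy there is still 47.3 kcal/mol above the minimum at the product end of the path. The calculation gives a reaction energy that comes to -78.7 kcal/mol between the minima at the two ends of the path, in electronic energy at B3LYP-D3(BJ)/def2-SVP in the gas phase.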